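Start with the drawing, `C=[C:1]=[N:8][CH:5](NC)[CH2:6]N>>C=[C:1](/[N:8]=[CH:5]/NC)[CH2:6]N`: C5 is a saturated carbon with four different neighbours, namely one hydrogen, a methylamino group, N8 and C6, and C6 is a methylene carbon that carries a primary amino group. C1, next door to N8, has no hydrogen at all: it stands in the middle of a cumulated stretch, double-bonded on one side to a terminal methylene and on the other to N8. The steps classed with this one are steps that start from one molecule, taken from two public data sets and computed anew; they share one pattern of bonds with it: a carbon-carbon bond forms, a carbon-carbon bond breaks, a carbon-nitrogen single bond becomes a double bond and a carbon-nitrogen double bond becomes a single bond. In the steps of one class the same bonds change and the same ones share an atom; the members have at most 10 non-hydrogen atoms.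

Back to this molecule, then. It is a single neutral open-chain species with no formal charges, and N8 links the cumulated end to the saturated end. Four bonds are in play, and all four lie along the chain C1, N8, C5, C6. The C6-C5 bond breaks. The new C6-C1 bond forms in the same step, and this carries the aminomethyl group over from C5 to C1. C5-N8 rises to a double bond and C1-N8 drops to a single bond. At the saddle point the reacting atoms C1, N8, C5 and C6 form a ring of four atoms. In the product `C=[C:1]([CH2:6]N)/[N:8]=[CH:5]/NC`, C1 bears the terminal methylene, the aminomethyl group and N8, and C5 is left with its hydrogen, the methylamino group and N8.

Both barriers count from the minimum at the reactant end of the path, at B3LYP-D3(BJ)/def2-SVP, with geometries and harmonic frequencies of that level, as an ideal gas at 298.15 K and 1 atm; in this class one molecule passes through the saddle point. A Gibbs free energy of activation adds to the electronic barrier the changes in zero-point energy, thermal enthalpy and, times minus the temperature, entropy. The electronic barrier of this step, 70.0 kcal/mol, becomes 67.0 kcal/mol in free energy: the correction amounts to -3.0 kcal/mol. -0.4 kcal/mol is the entropy term by itself: translation and nearly all rotation of the single molecule carry through to the saddle point unchanged. The class is counted over 139 steps: their median correction is -2.2 kcal/mol, and four in five of them fall between -4.0 kcal/mol and -0.6 kcal/mol; the step told here lies inside that range. The rule to carry over: electronic barrier less 2.2 kcal/mol gives the barrier in free energy, within 1.8 kcal/mol for at least four in five counted steps. Checked on this step itself: 67.8 kcal/mol from the rule, 67.0 kcal/mol from the calculation, a distance of 0.8 kcal/mol, inside the margin.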